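What sits at the reacting atoms, before anything is claimed about energy? The reaction as drawn is `Cc1cccc[n:8]1.C[CH:2](C)[Br:4]>>Cc1cccc[n+:8]1[CH:2](C)C.[Br-:4]`. One reactant, `Cc1cccc[n:8]1`, has a six-membered ring with one nitrogen and a methyl group on a ring carbon. That ring carbon stands right beside N8. In the other reactant, `C[CH:2](C)[Br:4]`, C2 carries two methyl groups, one hydrogen and Br4. Both reactants are neutral. On the product side N8 bears a formal positive charge and is bonded to C2, and Br4 stands alone as an anion. So N8-C2 forms and C2-Br4 breaks.

As drawn, from left to right, this step is a Menshutkin-type alkylation of an azine at nitrogen by an alkyl halide.

What could be expected of the climb from these structures alone? The forecaster pictured N8 attacking C2 from the side opposite Br4. It reasoned that the two methyl groups on C2 would make that approach difficult. The forecaster judged that the methyl group beside N8 would add further repulsion against them. It thought that the same methyl group would give N8 only slight electronic help. The forecaster assumed that the ring nitrogen would be a moderate nucleophile and bromide a good but not outstanding leaving group. The forecaster concluded that all of these features would push the barrier up.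

And where should the step lead? The forecaster reasoned that the continuum would stabilise the ion pair formed from two neutrals. It argued that the methyl group next to the new isopropyl group would cost energy in the cation. It mistakenly thought that the nitrogen-carbon bond gained would be intrinsically weaker than the carbon-bromine bond lost, though a nitrogen-carbon bond is in fact the stronger of the two. The net result should be some release of energy on going from the complex to the products.

How high is the climb, then, and measured from where? A height needs a named energy and a named zero. The level is ωB97M-V/def2-TZVP//B3LYP-D3(BJ)/ma-def2-SVP (with p functions on hydrogen) in a conductor-like polarizable continuum model of acetonitrile and the energies are given in electronic energy, unless something else is named; a barrier is counted from the complex of the two partners; the geometries were optimised in that medium too. The calculation arrives at a barrier in electronic energy above the complex of the two partners at ωB97M-V/def2-TZVP//B3LYP-D3(BJ)/ma-def2-SVP (with p functions on hydrogen) in a conductor-like polarizable continuum model of acetonitrile that comes to 21.2 kcal/mol. The blind forecast of 25.0 kcal/mol for the barrier in electronic energy above the complex of the two partners at ωB97M-V/def2-TZVP//B3LYP-D3(BJ)/ma-def2-SVP (with p functions on hydrogen) in a conductor-like polarizable continuum model of acetonitrile was 3.8 kcal/mol too high.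

Does that figure belong to the saddle point alone, or does the method have a share in it? What has to be known is what other methods make of the very same structures. Across five levels, the barrier in electronic energy above the complex of the two partners in a conductor-like polarizable continuum model of acetonitrile, always with the saddle point and the minima on both sides as optimised at B3LYP-D3(BJ)/ma-def2-SVP (with p functions on hydrogen), comes to 15.8 kcal/mol at B3LYP-D3(BJ)/ma-def2-SVP (with p functions on hydrogen), 16.6 kcal/mol at B3LYP-D3(BJ)/def2-TZVP, 20.3 kcal/mol at PBE0-D3(BJ)/def2-TZVP, 21.5 kcal/mol at ωB97X-D/def2-TZVP and 21.2 kcal/mol at ωB97M-V/def2-TZVP.

That leaves the end of the path. What has the step gained once Br4 has left? The two ends of the path carry a reaction energy in electronic energy between the minima at the two ends of the path at B3LYP-D3(BJ)/ma-def2-SVP (with p functions on hydrogen) in a conductor-like polarizable continuum model of acetonitrile that comes to -22.1 kcal/mol. The step closes with a reaction energy in electronic energy between the minima at the two ends of the path at ωB97M-V/def2-TZVP//B3LYP-D3(BJ)/ma-def2-SVP (with p functions on hydrogen) in a conductor-like polarizable continuum model of acetonitrile that comes to -19.0 kcal/mol. The blind forecast of -5.0 kcal/mol for the reaction energy in electronic energy between the minima at the two ends of the path at ωB97M-V/def2-TZVP//B3LYP-D3(BJ)/ma-def2-SVP (with p functions on hydrogen) in a conductor-like polarizable continuum model of acetonitrile was 14.0 kcal/mol too high.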